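Put two alkenes side by side: `CC(C)=CC(=O)C(F)(F)F`, which carries a trifluoroacetyl group, and `CC(C)=CC1CC1`, which carries a cyclopropyl group. Both have two methyl groups on one alkene carbon and a single group plus a hydrogen on the other. Both meet the same small partner, `[CH2-][N+]#CC`, a carbon-nitrogen-carbon chain with a methylene end on one side and a carbon bearing a methyl group on the other. The first of the two goes like this: `C[C:3]#[N+:1][CH2-:4].C[C:8](C)=[CH:6]C(=O)C(F)(F)F>>C[C:3]1=[N:1][CH2:4][C:8](C)(C)[C@@H:6]1C(=O)C(F)(F)F`. The methylene end C4 bonds to C8, the alkene carbon with the two methyl groups, and C3 bonds to C6, the alkene carbon with the varied group. Two bonds form, C3-C6 and C4-C8, and C6-C8 drops to a single bond. The product is a five-membered ring with one nitrogen in it, and that nitrogen carries a double bond to carbon. The same bonds form on the same carbons in all six members of the series.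

What differs is the group on C6, a carbon that takes up a new bond. C8 carries the same two methyl groups in every member. Sorted by the atom attached to C6, the six fall into three sets. In the nitro member, `CC(C)=C[N+](=O)[O-]`, that atom is a nitrogen. In the ethoxycarbonyl member, `CCOC(=O)C=C(C)C`, and in the trifluoroacetyl member it is a carbonyl carbon. In the trifluoromethyl member, `CC(C)=CC(F)(F)F`, the cyclopropyl member and the 1,3-dioxolan-2-yl member, `CC(C)=CC1OCCO1`, it is a saturated carbon, bearing three fluorines, two ring carbons or two ring oxygens.

Before I run any of these, I want three things from the calculation. How high is the climb for each group on C6? What else moves along with that climb? How far has each new bond come at the top?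

For the energies, the level is ωB97M-V/def2-TZVP//B3LYP-D3(BJ)/def2-SVP in the gas phase, the energies are given in electronic energy and a barrier is counted from the separated molecules, unless something else is named. The six members stand in rising order of the barrier in electronic energy above the separated molecules at ωB97M-V/def2-TZVP//B3LYP-D3(BJ)/def2-SVP in the gas phase: the trifluoroacetyl member, -0.6 kcal/mol; the nitro member, 2.3 kcal/mol; the ethoxycarbonyl member, 4.7 kcal/mol, and the trifluoromethyl member, 4.9 kcal/mol, about the same; the 1,3-dioxolan-2-yl member, 7.1 kcal/mol; the cyclopropyl member, 10.6 kcal/mol. Between them the series spans a range of 11.2 kcal/mol between the lowest and the highest value of the barrier in electronic energy above the separated molecules at ωB97M-V/def2-TZVP//B3LYP-D3(BJ)/def2-SVP in the gas phase in the series.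

I take the other quantities one at a time, beginning with the reaction energy between the starting materials and the ring. The six stand in rising order of the reaction energy in electronic energy between the separate, relaxed molecules of the two sides at ωB97M-V/def2-TZVP//B3LYP-D3(BJ)/def2-SVP in the gas phase: the 1,3-dioxolan-2-yl member, -78.9 kcal/mol; the nitro member, -77.4 kcal/mol, and the trifluoromethyl member, -77.4 kcal/mol, and the cyclopropyl member, -76.8 kcal/mol, about the same; the ethoxycarbonyl member, -74.8 kcal/mol; the trifluoroacetyl member, -72.9 kcal/mol. Does the reaction energy go along with the barrier here?

Among the six members, in nine of the eleven pairs that differ in both, the lower barrier in electronic energy above the separated molecules at ωB97M-V/def2-TZVP//B3LYP-D3(BJ)/def2-SVP in the gas phase goes with the higher reaction energy between the separate, relaxed molecules of the two sides, in the other two with the lower; in three further pairs the barrier differs though the reaction energy does not.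

Next comes C3-C6, the new bond on the carbon with the varied group. The calculation lines the members up in rising order of the length of C3-C6 at the transition state: the 1,3-dioxolan-2-yl member, 2.40 Å, and the cyclopropyl member, 2.41 Å, about the same; the trifluoromethyl member, 2.45 Å; the ethoxycarbonyl member, 2.50 Å; the nitro member, 2.54 Å; the trifluoroacetyl member, 2.64 Å. Does that distance go along with the barrier?

Among the six members, in every pair that differs in both, the lower barrier in electronic energy above the separated molecules at ωB97M-V/def2-TZVP//B3LYP-D3(BJ)/def2-SVP in the gas phase goes with the longer C3-C6 distance at the transition state; in one further pair the barrier differs though that distance does not.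

The other new bond is C4-C8, on the carbon with the two methyl groups. For the three members with a nitrogen or a carbonyl carbon on C6, the optimised structures have C4-C8 at 2.32 Å at the transition state of the trifluoroacetyl member, C4-C8 at 2.44 Å at the transition state of the nitro member and C4-C8 at 2.43 Å at the transition state of the ethoxycarbonyl member. The three members with a saturated carbon on C6 have C4-C8 at 2.50 Å at the transition state of the cyclopropyl member, C4-C8 at 2.52 Å at the transition state of the trifluoromethyl member and C4-C8 at 2.55 Å at the transition state of the 1,3-dioxolan-2-yl member. Does the C4-C8 distance go along with the barrier here?

Among the six members, in ten of the eleven pairs that differ in both, the lower barrier in electronic energy above the separated molecules at ωB97M-V/def2-TZVP//B3LYP-D3(BJ)/def2-SVP in the gas phase goes with the shorter C4-C8 distance at the transition state, in the other one with the longer; in three further pairs the barrier differs though that distance does not.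

Bond orders come next. Bond orders are Wiberg bond orders in the IAO basis, at B3LYP-D3(BJ)/def2-SVP. How far has each new bond come in the pair I started with? For the group with the trifluoroacetyl ketone, C3-C6 has covered 12% of the way to its product bond order at the transition state of the trifluoroacetyl member, and C4-C8 has covered 29% of the way to its product bond order. Put as a comparison of the two bonds, at the transition state of the trifluoroacetyl member, C4-C8 is further along than C3-C6. Turning to the three-membered ring on C6, C3-C6 has covered 24% of the way to its product bond order at the transition state of the cyclopropyl member, and C4-C8 has covered 24% of the way to its product bond order. For that same group, C4-C8 and C3-C6 are about equally far along at the transition state of the cyclopropyl member. The acetal-type ring on C6 comes next, where C3-C6 has covered 22% of the way to its product bond order at the transition state of the 1,3-dioxolan-2-yl member, and C4-C8 has covered 22% of the way to its product bond order. The same question for the nitro group brings C3-C6 has covered 13% of the way to its product bond order at the transition state of the nitro member, and C4-C8 has covered 26% of the way to its product bond order. As for where the top of the climb lies on the path, the transition state is early in all six members.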